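The forecaster could see the structures, the bonds that change, the level and the medium. It could see no number of the calculation. I stand where it stood and read the drawing.

The step drawn here, read from left to right, is a transfer of two hydrogens from an amine borane to a carbonyl group.

Partner A is `[BH3-:3][NH3+:4]`, which bears B3, H3, N4 and H4, and partner B is `[O:1]=[CH:7]Cc1ccc(C(F)(F)F)cc1`, which bears O1 and C7.

Partner A is small. B3 carries three hydrogens, N4 carries three hydrogens, and the two atoms are bonded to each other. Boron bears a formal minus and nitrogen a formal plus. Partner B is an aldehyde. C7 is double-bonded to O1 and joined to a methylene group. That methylene sits on a benzene ring, and the trifluoromethyl group stands para to it. Now the changes. H3 leaves B3 and goes to C7. H4 leaves N4 and goes to O1. So two bonds break and two form. C7-O1 drops to a single bond. Partner B ends as an alcohol. Partner A ends with B3 and N4 still joined, now by a double bond.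

Now I follow the forecaster. It reasoned that H3 would move as a hydride and H4 as a proton, in one cyclic movement. The forecaster reasoned that B3-H3 would be hydridic and C7 electrophilic, so that the hydride transfer should lead. It expected the proton transfer to O1 to lag somewhat. It expected H4 to stay closer to N4 than to O1 at the transition state. H4-N4 should be moderately lengthened, and H4-O1 should still be long. It guessed a length for each. The forecaster concluded that the transition state would be central overall, with the hydride half advanced and the proton half early. The forecaster judged that the trifluoromethyl group would reach C7 only weakly through the methylene. It expected the methylene and aryl groups to stand little in the way of the approach to C7. From this it guessed a figure for the barrier above the separated molecules.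

I turn to the calculation. The path has a single stage. The saddle point carries a single imaginary frequency of 731i cm-1.

I take the nitrogen side now. The path opens with H4-N4 at 1.03 Å at the reactant end of the path, and the saddle point has H4-N4 at 1.14 Å at the transition state. The forecast of 1.18 Å for H4-N4 came out 0.04 Å too long, which counts as a hit.

The oxygen side is my next stop. The product end has H4-O1 at 0.97 Å at the product end of the path, and the saddle point has H4-O1 at 1.38 Å at the transition state. The forecast of 1.40 Å for H4-O1 came out 0.02 Å too long, which counts as a hit.

Now H3. The reactant end has B3-H3 at 1.23 Å at the reactant end of the path, and the saddle point has B3-H3 at 1.38 Å at the transition state and H3-C7 at 1.37 Å. The product end has H3-C7 at 1.11 Å at the product end of the path.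

Lengths are one measure. I want a second one. Charges are IAO charges and bond orders are Wiberg bond orders in the IAO basis, at B3LYP-D3(BJ)/def2-SVP. The bond order of H4-N4 at the transition state, 0.61, is larger than that of B3-H3, 0.50. The bond order of H3-C7 at the transition state, 0.44, is larger than that of H4-O1, 0.28. I also want the two reacting bonds between heavy atoms. The saddle point has C7-O1 with a bond order of 1.38 at the transition state and B3-N4 with a bond order of 0.92.

How far has each hydrogen travelled? H4-N4 has made 30% of its change in bond order, and H4-O1 has made 30% of its change in bond order. B3-H3 has made 49% of its change in bond order, and H3-C7 has made 46% of its change in bond order. The four forming and breaking bonds have made 39% of their change in bond order on average. The blind forecast that the transition state would be central does not hold: the saddle point is early.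

Charge is my next question. Partner A has given up 0.29 e of charge at the transition state, and partner B has taken up 0.29 e of charge at the transition state. On the oxygen, the reactant end has -0.39 e on O1 at the reactant end of the path, and the saddle point has -0.55 e on O1 at the transition state. On boron, the reactant end has -0.34 e on B3 at the reactant end of the path, and the saddle point has -0.15 e on B3 at the transition state.

I go back to the imaginary mode. Of the stretching of the four forming and breaking bonds in the imaginary mode, H3-C7 makes up 37%, and of the stretching of the four forming and breaking bonds in the imaginary mode, H4-O1 makes up 31%.

Energy is what remains. What follows is electronic energy at ωB97X-D/def2-TZVP on geometries from B3LYP-D3(BJ)/def2-SVP in the gas phase wherever nothing else is named, with each barrier counted from the separated molecules. I begin with the cost of reshaping the two molecules. The electronic distortion energy of partner A at B3LYP-D3(BJ)/def2-SVP in the gas phase, 20.1 kcal/mol, is larger than that of partner B, 15.2 kcal/mol. Against that cost stands an electronic interaction energy of -41.3 kcal/mol between the two distorted partners at the transition state at B3LYP-D3(BJ)/def2-SVP in the gas phase. For the whole step, the calculation arrives at a -26.0 kcal/mol reaction energy in electronic energy between the separate, relaxed molecules of the two sides at ωB97X-D/def2-TZVP//B3LYP-D3(BJ)/def2-SVP in the gas phase.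

Now the barrier itself. The climb comes out as a barrier in electronic energy above the complex of the two partners at ωB97X-D/def2-TZVP//B3LYP-D3(BJ)/def2-SVP in the gas phase that comes to 12.1 kcal/mol. The second count of the same saddle point is a barrier in electronic energy above the separated molecules at ωB97X-D/def2-TZVP//B3LYP-D3(BJ)/def2-SVP in the gas phase that comes to -0.6 kcal/mol. The blind forecast of 21.0 kcal/mol for the barrier in electronic energy above the separated molecules at ωB97X-D/def2-TZVP//B3LYP-D3(BJ)/def2-SVP in the gas phase came out 21.6 kcal/mol too high.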